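`[H]/[N:9]=[CH:3]\[C:1](C)=[C:4](O)O`

At the saddle point of this step the reacting atoms C1, C3, N9 and C4 form a ring of four atoms: `[H]/[N:9]=[CH:3]\[C:1](C)=[C:4](O)O>>C[C:1]1=[CH:3][NH:9][C:4]1(O)O`. A carbon-nitrogen bond forms, a carbon-carbon single bond becomes a double bond, a carbon-carbon double bond becomes a single bond and a carbon-nitrogen double bond becomes a single bond: this pattern the step shares with the other members of its class, steps that start from one molecule, all from a public data set, all recomputed at one level. For the class it counts which bonds change and which of them share an atom, nothing else in the molecule; no member has more than 9 non-hydrogen atoms. The reactant is an open-chain molecule whose backbone runs N9, C3, C1, C4. N9 carries one hydrogen and is joined to C3 by a double bond. C3 carries one hydrogen and is joined to C1 by a single bond. C1 carries a methyl group and is joined to C4 by a double bond, and C4 carries two hydroxyl groups. The chain thus has two double bonds, C3-N9 and C4-C1, separated by the single bond C1-C3. N9 and C4 are the two ends of this backbone, and the new bond C4-N9 joins them. Three changes of order go with it in the same step: C4-C1 drops to a single bond, C1-C3 rises to a double bond and C3-N9 drops to a single bond. The product is a four-membered ring with one nitrogen, and its one double bond lies at C1-C3. N9 now bears its hydrogen and two single bonds to carbon, and C4 bears its two hydroxyl groups and two single bonds within the ring. In this class one molecule passes through the saddle point; its barriers here are measured from the minimum at the reactant end of the path, at B3LYP-D3(BJ)/def2-SVP, gas phase, on that level's own geometries and harmonic frequencies. The zero-point energy is the vibrational energy left at absolute zero; the saddle point's share less the starting point's is added to the electronic barrier. This step's barrier: 48.3 kcal/mol in electronic energy, 46.7 kcal/mol with zero-point energy; the correction is -1.6 kcal/mol. In the 212 steps counted for this class the median correction is -1.3 kcal/mol, four in five from -2.0 kcal/mol to -0.8 kcal/mol; this step's correction lies inside that range. To estimate a further step of this class, take 1.3 kcal/mol off its electronic barrier and expect to be within 0.7 kcal/mol, as for at least four in five counted steps. Tried on this step: 48.3 kcal/mol with 1.3 kcal/mol taken off comes to 47.0 kcal/mol; the calculation gives 46.7 kcal/mol: 0.3 kcal/mol off, inside the margin.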